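Two bonds have to be made in `O=Cc1ccc([C:7]#[N+:3][S-:4])cc1.CO[CH:8]=[CH2:6]>>CO[C@@H:8]1[S:4][N:3]=[C:7](c2ccc(C=O)cc2)[CH2:6]1`: C7-C6 and S4-C8. C7 is the carbon of the carbon-nitrogen triple bond and carries the aryl ring with its formyl group. S4 is the terminal sulfur, drawn with a negative charge beside the positive N3. On the alkene, C6 is the methylene end and C8 is the carbon that bears the methoxy group. C6-C8 drops to a single bond, and C7-N3, drawn triple on the left, stands as a double bond on the right. The formyl group is drawn the same on both sides. The product `CO[C@H:8]1[CH2:6][C:7](c2ccc(C=O)cc2)=[N:3][S:4]1` has a five-membered ring of C7, N3, S4, C8 and C6, and it carries no formal charges.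

The step drawn here, read from left to right, is a 1,3-dipolar cycloaddition of a nitrile sulfide to an alkene.

Where do the structures of this step come from? The saddle point and the minima on both sides were optimised at B3LYP-D3(BJ)/def2-SVP, and every other level here is a single point on those geometries. Energies are given in electronic energy at B3LYP-D3(BJ)/def2-SVP in the gas phase, unless something else is named, and a barrier is counted from the separated molecules.

Three questions are open. What does each other level do to the barrier? How high is the barrier at each level? What does each level give for the reaction energy?

Take the shifts in turn, beginning with the level that has the same basis set as the geometry's own. In the calculation, going from B3LYP-D3(BJ)/def2-SVP to PBE0-D3(BJ)/def2-SVP//B3LYP-D3(BJ)/def2-SVP, in electronic energy in the gas phase, moves the barrier, counted from the separated molecules, by 0.2 kcal/mol, which counts as about the same.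

The two remaining levels share another basis set, and they come one functional after the other. For the first of them, going from B3LYP-D3(BJ)/def2-SVP to M06-2X/def2-TZVP//B3LYP-D3(BJ)/def2-SVP, in electronic energy in the gas phase, raises the barrier, counted from the separated molecules, by 6.6 kcal/mol. For the second, going from B3LYP-D3(BJ)/def2-SVP to ωB97M-V/def2-TZVP//B3LYP-D3(BJ)/def2-SVP, in electronic energy in the gas phase, raises the barrier, counted from the separated molecules, by 5.3 kcal/mol.

That settles the shifts, and the barriers themselves come next, in the same order. The calculation starts from a barrier in electronic energy above the separated molecules at B3LYP-D3(BJ)/def2-SVP in the gas phase that comes to 3.3 kcal/mol. Next in the sequence stands a barrier in electronic energy above the separated molecules at PBE0-D3(BJ)/def2-SVP//B3LYP-D3(BJ)/def2-SVP in the gas phase that comes to 3.0 kcal/mol. Then comes a barrier in electronic energy above the separated molecules at M06-2X/def2-TZVP//B3LYP-D3(BJ)/def2-SVP in the gas phase that comes to 9.9 kcal/mol. The sequence closes with a barrier in electronic energy above the separated molecules at ωB97M-V/def2-TZVP//B3LYP-D3(BJ)/def2-SVP in the gas phase that comes to 8.6 kcal/mol.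

What remains is the gap between the two sides of the drawn reaction, from the two separate molecules on the left to the ring on the right. Computed for these structures, the step has a reaction energy in electronic energy between the separate, relaxed molecules of the two sides at B3LYP-D3(BJ)/def2-SVP in the gas phase that comes to -43.4 kcal/mol. In the same order comes a reaction energy in electronic energy between the separate, relaxed molecules of the two sides at PBE0-D3(BJ)/def2-SVP//B3LYP-D3(BJ)/def2-SVP in the gas phase that comes to -52.5 kcal/mol. Then stands a reaction energy in electronic energy between the separate, relaxed molecules of the two sides at M06-2X/def2-TZVP//B3LYP-D3(BJ)/def2-SVP in the gas phase that comes to -45.4 kcal/mol. The sequence closes with a reaction energy in electronic energy between the separate, relaxed molecules of the two sides at ωB97M-V/def2-TZVP//B3LYP-D3(BJ)/def2-SVP in the gas phase that comes to -51.8 kcal/mol.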